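Groups at the reacting atoms, as drawn in `Fc1ccccc1[CH:4]=[CH2:8].C[C:2](=[O:7])[O:5][OH:9]>>Fc1ccccc1[C@H:4]1[CH2:8][O:9]1.C[C:2]([OH:7])=[O:5]`: C4 bears one hydrogen and the aromatic ring, and that ring has fluorine on the carbon next to the point of attachment. C8 is the terminal carbon of the vinyl group, with two hydrogens and C4 as its one carbon neighbour. The step drawn here, read from left to right, is an epoxidation of an alkene by a peracid (the Prilezhaev reaction).

Note to self, the partners: the alkene `[CH2:8]=[CH:4]c1ccccc1F` is a styrene with that fluorine ortho to the vinyl group, and C8-C4 is its double bond. The peracid `C[C:2](=[O:7])[O:5][OH:9]` is peracetic acid. Read along its chain: a methyl group on C2, the carbonyl carbon; C2 carries O7 as its double-bonded oxygen and O5 as its single-bonded one; O5 is joined to O9; O9 bears H9, the hydrogen at the end of the chain. Both reactants are neutral, with no formal charge drawn anywhere.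

Now the bond list. O9 is the oxygen handed over: on the left it is bonded to O5 and H9, on the right to C4 and C8. Three bonds form: C8-O9, C4-O9 and H9-O7. Two break: O9-O5 and O9-H9. Three bonds change order as drawn: C8-C4 drops to a single bond, C2-O7 drops to a single bond, and O5-C2 rises to a double bond. The methyl group, the fluorine and the aromatic ring stay off the list.

New on the right: `Fc1ccccc1[C@H:4]1[CH2:8][O:9]1` has a three-membered ring of C4, C8 and O9, an epoxide, and C4, still bearing the aromatic ring and one hydrogen, is drawn as a stereocentre. `C[C:2](=[O:5])[OH:7]` is acetic acid, with the former H9 on O7 and O5 as its carbonyl oxygen.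

Counted from the separated molecules; in this class two molecules meet at the saddle point; all at B3LYP-D3(BJ)/def2-SVP, geometries and harmonic frequencies too, as ideal gases at 298.15 K and 1 atm each. A Gibbs free energy of activation adds to the electronic barrier the changes in zero-point energy, thermal enthalpy and, times minus the temperature, entropy. In electronic energy 12.5 kcal/mol, in free energy 23.3 kcal/mol: this reaction's correction comes to +10.8 kcal/mol. The entropy term alone comes to +10.9 kcal/mol: at the saddle point two molecules move as one unit, and free motion has turned into vibration. 177 reactions of the class are counted: their median correction is +10.8 kcal/mol, and four of five run from +10.2 kcal/mol to +11.8 kcal/mol; here it lies inside that range. For a further reaction of the class: its electronic barrier plus 10.8 kcal/mol, margin 1.0 kcal/mol: enough in at least four of five counted reactions. For this reaction the sum is 23.3 kcal/mol, the computed barrier 23.3 kcal/mol: a gap of 0.0 kcal/mol, inside the margin.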